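`CC(=O)OC[C:4]1=[CH:1][CH:8]=[CH:9][C@:6]1(C)[CH:7]=O>>CC(=O)OC[C:4]1=[C:6](C)[C@@H:9]([CH:7]=O)[CH:8]=[CH:1]1`

`C[C@@:6]1([CH:7]=O)[CH:9]=[CH:8][CH:1]=[C:4]1Cl>>C[C:6]1=[C:4](Cl)[CH:1]=[CH:8][C@H:9]1[CH:7]=O`

Taken from left to right as drawn, the one reaction is a [1,5]-sigmatropic shift of an acyl group around a cyclopentadiene ring and so is the other.

One group separates the two structures: the acetoxymethyl member carries an acetoxymethyl group on C4 where the chloro member carries a chlorine atom. On each left-hand side stands a cyclopentadiene, a five-membered carbon ring, and its C6 bears a methyl group and a formyl group, the carbon of which is labelled C7. On each right-hand side stands an isomer of that ring compound: C6 bears the methyl group alone, and C9 bears the formyl group and a hydrogen. In both members, C7-C9 is a new bond on the right-hand side and C7-C6 is lost. C6-C4 rises to a double bond and C8-C1 rises to a double bond; C9-C8 drops to a single bond and C1-C4 drops to a single bond. The changed group sits on C4 on both sides, and C4 is itself an atom whose ring bonds change. C4 is bonded directly to C6, the end of the lost bond, and C9, the end of the new bond, lies one atom further off.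

At neither level is a structure relaxed again: reactants and products stand as optimised at B3LYP-D3(BJ)/def2-SVP; right-hand side less left-hand side, taken between the reactant and the product, each at its lowest located minimum: that is either member's reaction energy; what is compared throughout is the electronic reaction energy in the gas phase; a difference of 1.0 kcal/mol or less is too close to call; above that, the lower reaction energy is the more negative or less positive one.

The acetoxymethyl member's reaction energy at B3LYP-D3(BJ)/def2-SVP amounts to 1.1 kcal/mol, the chloro member's to -1.4 kcal/mol; the difference comes to 2.5 kcal/mol, and the lower value belongs to the chloro member.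

At ωB97M-V/def2-TZVP the acetoxymethyl member shows a reaction energy of 0.7 kcal/mol, the chloro member one of -1.6 kcal/mol: a difference of 2.3 kcal/mol, and the chloro member lies lower.

Subtracting the acetoxymethyl member's reaction energy from the chloro member's gives the energy of a formal exchange: the chloro member's reaction forwards, the acetoxymethyl member's backwards.

Between B3LYP-D3(BJ)/def2-SVP and ωB97M-V/def2-TZVP the shifts in reaction energy are -0.4 kcal/mol for the acetoxymethyl member, -0.2 kcal/mol for the chloro member; that takes the difference from -2.5 kcal/mol to -2.3 kcal/mol: a change of 0.2 kcal/mol.

Within the class (155 counted pairs from 129 reactions), this change of level shifts a reaction energy by 0.6 kcal/mol and the difference within a pair by 0.3 kcal/mol, median sizes; in eight pairs out of ten the difference changes by at most 0.7 kcal/mol; for the 78 pairs that can be ranked at B3LYP-D3(BJ)/def2-SVP, the ranking at ωB97M-V/def2-TZVP is the same in 60, reversed in none and too close to call in 18; this pair is part of that count.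

If a further pair from the class is to be judged, take the difference as it stands at B3LYP-D3(BJ)/def2-SVP and use that value at ωB97M-V/def2-TZVP: eight pairs out of ten stay within 0.7 kcal/mol; in 60 of the 78 ranked pairs the lower member stays the same; for a single reaction energy the median shift is 0.6 kcal/mol, two times the difference's 0.3 kcal/mol or more; the 0.7 kcal/mol reflects how the differences scatter, not how accurate either level is.

For this pair the rule is off by 0.2 kcal/mol, a miss within the 0.7 kcal/mol that covers eight pairs in ten; and the chloro member keeps the lower reaction energy from B3LYP-D3(BJ)/def2-SVP to ωB97M-V/def2-TZVP.

How often such an estimate holds was counted on some computed cases of the class; for further cases it may hold less often.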